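The bonds to be made in `CC[CH:5]=[C:1]=O.CC[CH:7]=[C:4]=O>>CC[C@H:5]1[C:1](=O)[C@H:7](CC)[C:4]1=O` are C5-C4 and C1-C7, while C5-C1 drops to a single bond and C7-C4 drops to a single bond.

As drawn, from left to right, this step is a [2+2] cycloaddition of two ketenes to a cyclobutane-1,3-dione.

Both molecules on the left are the same compound, a ketene with an ethyl group on its terminal carbon, and the labels tell the two copies apart. In one copy, C1 is the central carbon of the cumulated unit: it carries a double bond to oxygen and a double bond to C5, and it bears neither hydrogen nor any carbon substituent. C5 bears one hydrogen and the ethyl group. The other copy has the same arrangement, with C4 in the place of C1 and C7 in the place of C5. Each new bond links the central carbon of one molecule to the ethyl-bearing carbon of the other: C5 is bonded to C4, and C7 is bonded to C1. The two central carbons remain unbonded to each other, as do the two ethyl-bearing carbons, so the drawn pairing is head to tail. The carbon-oxygen double bonds at C1 and C4 stand unchanged on the right. No bond is drawn as broken, and all the atoms of both ketenes remain in the one product. The product holds a new four-membered ring running C5, C1, C7, C4 and back to C5, in which the carbonyl carbons C1 and C4 stand opposite each other, as do C5 and C7. C5 and C7 now each bear a hydrogen, an ethyl group and two ring bonds, and the drawing gives each a defined configuration.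

B3LYP-D3(BJ)/def2-SVP for energies, geometries and harmonic frequencies alike, ideal gases at 298.15 K and 1 atm each; in this class two molecules meet at the saddle point, and barriers count from the separated molecules. The Gibbs free energy of activation is the electronic barrier plus the changes in zero-point energy and thermal enthalpy, plus the entropy term, which is minus the temperature times the change in entropy. This reaction's barrier: 13.9 kcal/mol in electronic energy, 27.8 kcal/mol in free energy; the correction is +13.9 kcal/mol. By itself the entropy term is +13.1 kcal/mol: two molecules that moved freely are one unit at the saddle point, and that motion is now vibration. Over 99 counted reactions of the class: a median of +13.8 kcal/mol, +12.9 kcal/mol to +14.7 kcal/mol for four in five; here it lies inside that range. What to try on a further reaction of the class: add 13.8 kcal/mol, allow a margin of 0.9 kcal/mol; at least four cases in five stayed inside that. Here: 13.9 kcal/mol plus 13.8 kcal/mol makes 27.7 kcal/mol, against 27.8 kcal/mol computed: 0.1 kcal/mol apart, inside the margin.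

How often such an estimate holds was counted on some computed cases of the class; for further cases it may hold less often.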